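`[CH2:4]=[CH:6]/[CH:9]=[CH:7]\[CH3:1]`

I start with what is drawn. The molecule is `C=C/C=C\C`. C1 is a methyl carbon and carries H1. C1 sits on C7. C7 and C9 share a double bond, C9 and C6 a single bond, and C6 and C4 the second double bond. C4 is a terminal methylene end. No heteroatom anywhere, only carbon and hydrogen.

Now the change. H1-C1 breaks. H1-C4 forms. C1-C7 rises to a double bond, and C7-C9 drops to a single bond. C9-C6 rises to a double bond, and C6-C4 drops to a single bond. I read the product: `C=C/C=C\C`. Same compound, methyl group at the other end.

What would one expect? The forecaster reasoned that reactant and product are the same compound, so the reaction energy should vanish. For the barrier, the forecaster pictured a single cyclic passage of six atoms. It reasoned that the cost would come from partly breaking a strong bond from hydrogen to a saturated carbon and from bending the chain into the loop. The forecaster expected no help from any polar group. The forecaster assumed that the lowest reactant conformer would lie below the reactive one, which should add to the count.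

I need a convention: energies are given in electronic energy at ωB97M-V/def2-TZVP//B3LYP-D3(BJ)/def2-SVP in the gas phase, unless something else is named, and a barrier is counted from the reactant at its lowest located minimum. For the climb the calculation gives a barrier of 39.3 kcal/mol in electronic energy above the reactant at its lowest located minimum at ωB97M-V/def2-TZVP//B3LYP-D3(BJ)/def2-SVP in the gas phase. On that number, the blind forecast of 38.0 kcal/mol for the barrier in electronic energy above the reactant at its lowest located minimum at ωB97M-V/def2-TZVP//B3LYP-D3(BJ)/def2-SVP in the gas phase came out 1.3 kcal/mol too low, which counts as a hit.

Next, the kind of energy. With vibrations in their ground state, going from electronic energy to electronic energy with zero-point energy lowers the barrier by 2.4 kcal/mol. The enthalpy of activation is the heat content of the saddle point minus that of the reactant, thermal terms included. Here going from electronic energy to enthalpy lowers the barrier by 3.3 kcal/mol. The calculation then gives a barrier of 38.0 kcal/mol in free energy (harmonic, 1 atm) above the reactant at its lowest located minimum at ωB97M-V/def2-TZVP//B3LYP-D3(BJ)/def2-SVP in the gas phase. With the other treatment of soft vibrations it gives a barrier of 37.9 kcal/mol in free energy (low modes after Grimme, 1 atm) above the reactant at its lowest located minimum at ωB97M-V/def2-TZVP//B3LYP-D3(BJ)/def2-SVP in the gas phase. At the other standard state it gives a barrier of 38.0 kcal/mol in free energy (harmonic, 1 M) above the reactant at its lowest located minimum at ωB97M-V/def2-TZVP//B3LYP-D3(BJ)/def2-SVP in the gas phase.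

Then the starting point. Counting from the end of the path, the calculation gives a barrier of 36.7 kcal/mol in electronic energy above the minimum at the reactant end of the path at ωB97M-V/def2-TZVP//B3LYP-D3(BJ)/def2-SVP in the gas phase.

Finally the two sides: the blind forecast of 0.0 kcal/mol for the reaction energy in electronic energy between the separate, relaxed molecules of the two sides at ωB97M-V/def2-TZVP//B3LYP-D3(BJ)/def2-SVP in the gas phase came out exactly right, which counts as a hit.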